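Student: For `C/[CH:7]=[C:4](/C)N.O[C:3]#[N:2]>>C[C@H:7]1[N:2]=[C:3](O)[C@@:4]1(C)N`, how high is the barrier, and how far does that number differ from one level of theory to another?

Tutor: Let us begin with the bonds. C4-C3 is a new bond, and so is C7-N2. C4-C7, a double bond as drawn, drops to a single bond. C3-N2, a triple bond as drawn, ends up as a double bond. Two bonds form, then, and nothing is broken outright. C4 keeps its methyl and amino groups, C7 its methyl group and C3 its hydroxy group. In the drawn product, C7, N2, C3 and C4 make up a four-membered ring. At the saddle point, the reacting atoms form a ring of four atoms.

The saddle point and the minima on both sides were optimised at B3LYP-D3(BJ)/def2-SVP, in gas phase. Every other level is a single point on those geometries. So two questions are open: how high is the barrier at the geometry's own level, and what do the other levels give?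

One convention comes ahead of any number: unless something else is named, an energy here is an electronic energy at B3LYP-D3(BJ)/def2-SVP in the gas phase, and a barrier is counted from the separated molecules. For the geometry's own level, the calculation gives a 44.2 kcal/mol barrier in electronic energy above the separated molecules at B3LYP-D3(BJ)/def2-SVP in the gas phase.

Now take the dispersion term away and keep the basis set. That single point comes to a 49.4 kcal/mol barrier in electronic energy above the separated molecules at B3LYP/def2-SVP//B3LYP-D3(BJ)/def2-SVP in the gas phase.

The last level brings another functional and another basis set. Its single point comes to a 43.5 kcal/mol barrier in electronic energy above the separated molecules at ωB97M-V/def2-TZVP//B3LYP-D3(BJ)/def2-SVP in the gas phase.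

How far does each of these lie from the geometry's own level? At B3LYP-D3(BJ)/def2-SVP, in electronic energy, the D3(BJ) dispersion term lowers the barrier, counted from the separated molecules, by 5.1 kcal/mol. For the remaining level, set against B3LYP-D3(BJ)/def2-SVP, ωB97M-V/def2-TZVP//B3LYP-D3(BJ)/def2-SVP moves the barrier, counted from the separated molecules, by 0.8 kcal/mol, which counts as about the same, both in electronic energy in the gas phase.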